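The forecaster had the drawn reaction in front of it, together with the bonds that change, the level, the medium and the question asked. No number of the calculation reached it. The drawing is this: `COC(OC)[C:7]([CH:2]=[CH2:1])=[N+:9]=[N-:5]>>COC(OC)[C:7]1=[CH:2][CH2:1][N:5]=[N:9]1`. The step drawn here, read from left to right, is a 1,5-electrocyclisation of a vinyldiazo compound to a 3H-pyrazole.

On the left, C7 bears the dimethoxymethyl group, the vinyl unit through C2, and the diazo unit through N9. The chain of atoms runs C1, C2, C7, N9, N5. C1 is the methylene end of the alkene and N5 is the terminal nitrogen of the diazo unit. As drawn, N9 carries the formal positive charge and N5 the formal negative one. C1-N5 forms, and no bond is drawn as breaking. C1-C2 and C7-N9 drop to single bonds and C2-C7 rises to a double bond. The product holds a five-membered ring with its two nitrogen atoms side by side.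

From the structures the forecaster reasoned that the closure should be facile once the chain had taken up a cisoid arrangement. The forecaster expected the cost to come from twisting the chain into that shape, from a partial loss of stabilisation in the diazo unit and from the beginning pyramidalisation of C1. The forecaster assumed that the lowest reactant minimum would be the extended conformer, and that this would add a conformational cost to the intrinsic barrier. The forecaster judged that the dimethoxymethyl group should change little. The forecaster concluded that the barrier would be moderate, that C1-N5 would still be long at the transition state, and that the transition state would be central.

For the energies that come next, the level is ωB97M-V/def2-TZVP//B3LYP-D3(BJ)/def2-SVP in the gas phase and the energies are given in electronic energy, unless something else is named; a barrier is counted from the reactant at its lowest located minimum. The path has a single stage. How high is the saddle point on that path? With the saddle point and the minima on both sides kept as optimised at B3LYP-D3(BJ)/def2-SVP, the barrier in electronic energy above the reactant at its lowest located minimum in the gas phase comes to 24.9 kcal/mol at B3LYP-D3(BJ)/def2-SVP, 26.4 kcal/mol at M06-2X/6-31G(d), 24.0 kcal/mol at PBE0-D3(BJ)/def2-TZVP, 26.6 kcal/mol at ωB97X-D/def2-SVP and 24.8 kcal/mol at ωB97M-V/def2-TZVP. The blind forecast of 19.0 kcal/mol for the barrier in electronic energy above the reactant at its lowest located minimum at ωB97M-V/def2-TZVP//B3LYP-D3(BJ)/def2-SVP in the gas phase lies 5.8 kcal/mol under the calculated value. The step as a whole comes with a -14.8 kcal/mol reaction energy in electronic energy between the separate, relaxed molecules of the two sides at ωB97M-V/def2-TZVP//B3LYP-D3(BJ)/def2-SVP in the gas phase.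

Now the surroundings of the molecule. Going from the gas phase to the SMD (solvation model based on density) continuum model of acetonitrile at B3LYP-D3(BJ)/def2-SVP, in electronic energy, lowers the barrier, counted from the reactant at its lowest located minimum, by 1.1 kcal/mol, while going from the gas phase to a conductor-like polarizable continuum model of acetonitrile at B3LYP-D3(BJ)/def2-SVP, in electronic energy, moves the barrier, counted from the reactant at its lowest located minimum, by 0.6 kcal/mol, which counts as about the same. For the other medium, going from the gas phase to the SMD (solvation model based on density) continuum model of toluene at B3LYP-D3(BJ)/def2-SVP, in electronic energy, moves the barrier, counted from the reactant at its lowest located minimum, by 0.6 kcal/mol, which counts as about the same, while going from the gas phase to a conductor-like polarizable continuum model of toluene at B3LYP-D3(BJ)/def2-SVP, in electronic energy, moves the barrier, counted from the reactant at its lowest located minimum, by 0.3 kcal/mol, which counts as about the same.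

The geometry and the electrons of the saddle point remain to be described. By bond order is meant the Wiberg bond order in the IAO basis, by charge the IAO charge, at B3LYP-D3(BJ)/def2-SVP. The finished ring has C1-N5 measuring 1.47 Å at the product end of the path, and the saddle point between the two ends of the path has C1-N5 measuring 2.21 Å at the transition state. The forecast of 2.15 Å for C1-N5 is 0.06 Å shorter than the calculated value and counts as a hit.

On the carbon end of the new bond the calculation places C1 with a charge of -0.33 e at the reactant end of the path and C1 with a charge of -0.34 e at the transition state. On the nitrogen end stand N5 with a charge of -0.12 e at the reactant end of the path and N5 with a charge of -0.09 e at the transition state.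

The new bond itself comes to a C1-N5 bond order of 0.46, and C1-N5 has covered 40% of the way to its product bond order. Around the ring, the saddle point carries a C2-C7 bond order of 1.43, a C1-C2 bond order of 1.44 and an N9-N5 bond order of 2.11. On the place of the saddle point along the path, the blind forecast that the transition state would be central does not hold: the transition state is early.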